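In `NC1=C[CH:4]=[N:8]C1O>>NC1=C[C-:4]=[NH+:8]C1O`, C4 bears a single hydrogen, H4, N8 bears none, and a double bond joins these two atoms. Sorted by what happens to the bonds, this step stands with steps that start from one molecule, from two public data sets, recomputed alike, in which likewise a hydrogen-nitrogen bond forms and a carbon-hydrogen bond breaks. The class takes in which changing bonds share an atom and leaves out all else in a structure; in size the members go up to 9 non-hydrogen atoms.

What is the reactant? The molecule `NC1=CC=NC1O` is a five-membered ring of four carbons and one nitrogen, with two substituents on neighbouring ring carbons: an amino group and a hydroxy group.

What stands beside the reacting atoms? The ring neighbour of N8 is the carbon with the hydroxy group, and this carbon also bears a hydrogen. The ring neighbour of C4 is a carbon with one hydrogen, and a double bond joins it to the carbon with the amino group. The amino carbon and the hydroxy carbon are bonded to each other, and that bond closes the ring.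

Which bonds change? The C4-H4 bond breaks and the N8-H4 bond forms, with H4 passing between two directly bonded atoms. At the saddle point C4, H4 and N8 form a ring of three atoms.

What is new in the product? In `NC1=C[C-:4]=[NH+:8]C1O`, N8 bears the former H4 and a positive formal charge, and C4 bears a negative formal charge and no hydrogen.

Geometries from B3LYP-D3(BJ)/def2-SVP; on them electronic energies in the gas phase, barriers from the minimum at the reactant end of the path. This step's barrier is 76.1 kcal/mol at B3LYP/def2-SVP and 76.2 kcal/mol at B3LYP-D3(BJ)/def2-SVP: it moves by +0.1 kcal/mol. In its class, 223 steps computed alike, the same change comes to -0.2 kcal/mol in the median and to between -0.6 kcal/mol and +0.2 kcal/mol in eight of ten: this step lies inside that span. A small median move, -0.2 kcal/mol: the allowance is what to mind; what carries over to a next step computed alike is the barrier at B3LYP/def2-SVP plus the class's median, with an allowance of 0.4 kcal/mol, as an estimate of the barrier at B3LYP-D3(BJ)/def2-SVP: eight of ten or more of the counted steps lay inside. This step's own two misses: 0.1 kcal/mol with nothing added, 0.3 kcal/mol with the median added (75.9 kcal/mol against 76.2 kcal/mol); the second is within the allowance; for this one step adding the median widens the miss. This step is itself among the 223 steps counted.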